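Start with the bonds: in `[H]/N=C(\C)[N:8](C)[O:9][CH2:4]C>>[H]/N=C(\C)[N+:8](C)([O-:9])[CH2:4]C`, C4-N8 is the bond to make and C4-O9 is the bond to break. In this step, as in every member of its class, a carbon-nitrogen bond forms and a carbon-oxygen bond breaks; the members are steps that start from one molecule, all from two public data sets and recomputed here. For the class it counts which bonds change and which of them share an atom, nothing else in the molecule; no member has more than 10 non-hydrogen atoms.

What do you have at the start? One neutral, open-chain molecule, with no ring and no formal charge anywhere. Take it from the left of the drawing. An imine nitrogen carrying one hydrogen is double-bonded to a carbon, and that carbon bears a methyl group and a single bond to N8. N8 is a neutral nitrogen with three neighbours: that carbon, a methyl group of its own, and O9. What about O9? It has two neighbours, N8 and C4. C4 is a methylene carbon holding two hydrogens and a methyl group, and these two carbons make up an ethyl group. Notice where the reacting atoms stand: N8 and O9 are directly bonded, and C4 is bonded to O9, so the carbon that changes partner sits two bonds from N8. What is new in the product? C4 and its ethyl group now stand on N8, which carries four neighbours and a formal positive charge, while O9, bonded to N8 alone, carries a formal negative charge.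

Both barriers count from the minimum at the reactant end of the path, at B3LYP-D3(BJ)/def2-SVP, with geometries and harmonic frequencies of that level, as an ideal gas at 298.15 K and 1 atm; in this class one molecule passes through the saddle point. From electronic to Gibbs free energy a barrier adds three changes: zero-point energy, thermal enthalpy, and entropy times minus the temperature. For this step the calculation gives 75.1 kcal/mol in electronic energy and 73.7 kcal/mol in free energy: its correction is -1.4 kcal/mol. Four in five of 111 counted steps of the class show a correction from -2.4 kcal/mol to -0.5 kcal/mol, median -1.6 kcal/mol; this step's correction lies inside that range. An estimate for a further step of the class: its electronic barrier with 1.6 kcal/mol taken off, give or take 1.1 kcal/mol; at least four counted steps in five bear that out. For this step the median correction gives 73.5 kcal/mol, the computed barrier 73.7 kcal/mol: a gap of 0.2 kcal/mol, inside the margin.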